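`[C:1]1([OH:5])([CH2:6]CCC)[CH2:10][CH2:8][N:2]([CH2:9][CH2:7]1)[C:4](=[O:3])[C@H](c1ccccc1)n1cnc2c(cn[nH]2)c1=S`

The ring keeps its atoms on both sides of the step, C1 keeps its butyl chain and hydroxyl group, and N2 stays bonded to the carbonyl carbon C4, which carries O3 and the carbon bearing the phenyl ring and the fused heterocycle. `[C:1]1([OH:5])([CH2:6]CCC)[CH2:10][CH2:8][N:2]([CH2:9][CH2:7]1)[C:4](=[O:3])[C@H](c1ccccc1)n1cnc2c(cn[nH]2)c1=S` The moving part is the ring itself, C10-C8-N2-C9-C7-C1, closed by the bond from C1 back to C10. No bond forms or breaks: this is a piperidine ring passing out of its chair. In the chair, C6 on C1 is equatorial and O5 on C1 is axial. The path starts from this chair, which need not be the lower one. OrbMol v2 (a neural network potential) produced both energies and geometries.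

The forecaster judged this arrangement the better one, with the small oxygen on the crowded site, and took leaving the chair to mean forcing the ring torsions into eclipsing, at the ordinary price for a plain ring of this kind. N2, as an amide nitrogen, seemed already to flatten its end of the ring, which softened the torsions there and trimmed both the barrier and the twist-boat a little. The contact between the amide group and the methylenes C8 and C9 was thought to stay roughly constant as the ring moved. At C1 the forecaster weighed a small extra eclipsing cost, sharpened by the butyl chain, against some relief in the twist-boat, where the oxygen lost its contacts with the axial hydrogens. A hydrogen bond from O5 to O3 looked geometrically poor, as the carbonyl points outward, and the phenyl ring and the heterocycle were set aside as distant spectators. On balance the forecaster settled on a barrier in the ordinary range for such a ring, with the twist-boat lying well short of the top.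

The potential was trained to match ωB97M-V with def2-TZVPD. A chair lies at the start and a twist-boat at the end. The scale is gas-phase electronic energy, from the starting form. The ring then makes a climb of 7.5 kcal/mol to the saddle point. One initial conformer lies behind the barrier. On the barrier the forecaster gave 10.0 kcal/mol, which is 2.5 kcal/mol too high. At the top of the barrier the ring's puckering amplitude comes to 0.60 Å; it is 0.56 Å in the chair and 0.76 Å in the twist-boat. The amide end of the ring can be followed through the same points. In the chair the total of the bond angles around N2 is about 360°, at the top of the barrier 360°, in the twist-boat about 355°. The twist about N2-C4 (zero when flat) measures about 0° at the top of the barrier. The end lies 1.7 kcal/mol above the start, leaving 5.8 kcal/mol for the reverse step. For the end minus the start the guess was 4.5 kcal/mol, 2.8 kcal/mol too high. The step stops short of the other chair, which was not calculated.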